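`O=c1o[cH:4][cH:9][cH:3][cH:2]1.C[Si](C)(C)O[CH:1]=[CH2:8]>>C[Si](C)(C)O[C@H:1]1[C@@H:2]2C(=O)O[C@@H:4]([CH:9]=[CH:3]2)[CH2:8]1`

`O=c1o[cH:4][cH:9][cH:3][cH:2]1.Cc1ccc([CH:1]=[CH2:8])cc1>>Cc1ccc([C@H:1]2[C@@H:2]3C(=O)O[C@@H:4]([CH:9]=[CH:3]3)[CH2:8]2)cc1`

Taken from left to right as drawn, the one reaction is a Diels-Alder reaction of a 2-pyrone with an alkene and so is the other.

Same in both: the left-hand side holds the same pyrone, its ring running from the carbonyl carbon through C2, C3, C9 and C4 to the ring oxygen, plus an alkene whose two double-bonded carbons are C1 and C8, with C8 as the methylene end. The right-hand side is a single molecule in each case. It has a six-membered carbon ring, bridged by the lactone unit of the pyrone. Two bonds are new on the right: C2-C1 and C4-C8. Nothing is cut outright and no atom leaves, but bond orders change as drawn: C1-C8 drops to a single bond, C2-C3 and C9-C4 each drop to a single bond, and C3-C9 rises to a double bond.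

The one change is the group on C1. In the trimethylsiloxy member, C1 carries an oxygen, and that oxygen carries a silicon with three methyl groups. In the 4-methylphenyl member, C1 carries a benzene ring directly, with a methyl group on the ring carbon opposite the point of attachment. Either way the group sits on an atom whose bonds change: on the left on the alkene carbon C1, on the right on the ring carbon C1, bonded to C2 and C8. C8 carries hydrogens only. C2, next to C1 on the right, bears the lactone carbonyl.

Neither the kind of energy nor the level changes: each number is an electronic reaction energy at B3LYP-D3(BJ)/def2-SVP; one definition serves both members: right-hand side less left-hand side, taken between the separate, relaxed molecules of the two sides; lower means further towards the negative; at 1.0 kcal/mol or less apart, two reaction energies are too close to call; the same structures, those optimised in the gas phase, are used in both media.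

In the gas phase the reaction energy of the trimethylsiloxy member is -24.7 kcal/mol and that of the 4-methylphenyl member -23.3 kcal/mol, so that the trimethylsiloxy member lies 1.4 kcal/mol lower.

The trimethylsiloxy member has a reaction energy of -24.0 kcal/mol in a conductor-like polarizable continuum model of toluene, the 4-methylphenyl member one of -22.8 kcal/mol; the difference comes to 1.2 kcal/mol, and the lower value belongs to the trimethylsiloxy member.

Run the 4-methylphenyl member's reaction forwards and the trimethylsiloxy member's backwards, on paper: the energy of that exchange is the 4-methylphenyl member's reaction energy less the trimethylsiloxy member's.

The shifts from the gas phase to the conductor-like model of toluene are +0.7 kcal/mol (the trimethylsiloxy member) and +0.5 kcal/mol (the 4-methylphenyl member); the difference was +1.4 kcal/mol and becomes +1.2 kcal/mol: a change of 0.2 kcal/mol.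

The count for this class covers 178 pairs built from 125 reactions: this change of medium shifts a reaction energy by 0.5 kcal/mol and the difference within a pair by 0.2 kcal/mol, median sizes; in eight pairs out of ten the difference changes by at most 0.4 kcal/mol; ranking is possible in the gas phase for 124 pairs: in the conductor-like model of toluene the ranking comes out the same in 120, opposite in none, too close to call in 4; this pair is part of that count.

On a further pair from this class, the difference in the gas phase serves as the estimate in the conductor-like model of toluene, to within 0.4 kcal/mol eight times out of ten; the ranking is kept in 120 of 124 ranked pairs; single reaction energies are shifted at least twice as much, 0.5 kcal/mol against 0.2 kcal/mol in the median; the 0.4 kcal/mol reflects how the differences scatter, not how accurate the continuum model is.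

For this pair the rule is off by 0.2 kcal/mol, a miss within the 0.4 kcal/mol that covers eight pairs in ten; and the trimethylsiloxy member keeps the lower reaction energy from the gas phase to the conductor-like model of toluene.

How often such an estimate holds was counted on some computed cases of the class; for further cases it may hold less often.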